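The forecaster thought first of the methoxy group on seeing `CO[C@H:6]([CH:3]=[CH2:1])[O:4][C:8](C(F)(F)F)=[NH:7]>>CO/[CH:6]=[CH:3]/[CH2:1][NH:7][C:8](C(F)(F)F)=[O:4]`. The step drawn here, read from left to right, is a [3,3]-sigmatropic rearrangement of an allylic imidate to an amide (the Overman type). What must change can be read from the drawing alone. N7-C1 forms and O4-C6 breaks. C3-C1 drops to a single bond and C6-C3 rises to a double bond. On the other side of the ring, C8-O4 rises to a double bond and N7-C8 drops to a single bond. The methoxy group stands on C6, and the trifluoromethyl group stands on C8.

The forecaster reasoned that the methoxy group would stabilize positive character at C6. It reasoned that the trifluoromethyl group should make the oxygen a better leaving partner. The forecaster expected the change from imidate to amide to help as well. The forecaster concluded that the barrier should sit somewhat below that of a generic allylic imidate rearrangement. It expected O4-C6 to stretch further than in an unsubstituted case and N7-C1 to stay long. The forecaster pictured a transition state roughly midway between reactant and product.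

What does the saddle point look like? The reacting atoms form a ring of six atoms there, in a chair. That shape says nothing yet about distances, and each distance needs a point of comparison. For the breaking bond, the optimised structure has O4-C6 measuring 1.47 Å at the reactant end of the path. Against that stands O4-C6 measuring 2.13 Å at the transition state. The forecast of 2.10 Å for O4-C6 turned out 0.03 Å too short, which counts as a hit.

The forming bond needs the same two numbers, this time with the finished bond as the point of comparison. The calculation has N7-C1 measuring 1.45 Å at the product end of the path. Opposite it stands N7-C1 measuring 2.35 Å at the transition state. The forecast of 2.30 Å for N7-C1 turned out 0.05 Å too short, which counts as a hit.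

Distances alone leave the bonding open, and a scale for it has to be fixed. Here bond orders are Wiberg bond orders in the IAO basis and charges are IAO charges, at B3LYP-D3(BJ)/def2-SVP. What do the atoms of the ring carry? The oxygen shows up as O4 with a charge of -0.34 e at the reactant end of the path, paired with O4 with a charge of -0.50 e at the transition state. The nitrogen appears as N7 with a charge of -0.48 e at the reactant end of the path, paired with N7 with a charge of -0.48 e at the transition state.

How far have the bonds come? The pair drawn as forming and breaking carries a bond order of 0.22 for N7-C1 and a bond order of 0.24 for O4-C6. The new carbonyl side of the ring has a bond order of 1.40 for C8-O4 and a bond order of 1.57 for N7-C8. The allyl side has a bond order of 1.30 for C6-C3 and a bond order of 1.61 for C3-C1. Put on a common scale, N7-C1 has covered 22% of the way to its product bond order, and O4-C6 has covered 71% of the way to its product bond order. The two forming and breaking bonds have made 46% of their change in bond order on average. The blind forecast that the transition state would be central holds: the saddle point is central. Along the path O4-C6 changes before N7-C1, and the path has a single stage.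

That leaves the energies, and they need a stated convention before any of them can be read. It is this: the setting, unless another is named: electronic energy, ωB97M-V/def2-TZVP//B3LYP-D3(BJ)/def2-SVP, the gas phase, with a barrier measured from the minimum at the reactant end of the path. What is the balance of the step? The calculation arrives at a reaction energy of -12.5 kcal/mol at ωB97M-V/def2-TZVP//B3LYP-D3(BJ)/def2-SVP in the gas phase, in electronic energy, between the minima at the two ends of the path. And how high is the climb on the way there? Across the methods at hand, the barrier in electronic energy above the minimum at the reactant end of the path in the gas phase, always with the saddle point and the minima on both sides as optimised at B3LYP-D3(BJ)/def2-SVP, comes to 23.7 kcal/mol at B3LYP-D3(BJ)/def2-SVP, 30.7 kcal/mol at M06-2X/def2-TZVP, 27.2 kcal/mol at ωB97X-D/6-311+G(d,p), 28.3 kcal/mol at ωB97X-D/def2-TZVP and 28.9 kcal/mol at ωB97M-V/def2-TZVP. The blind forecast of 24.0 kcal/mol for the barrier in electronic energy above the minimum at the reactant end of the path at ωB97M-V/def2-TZVP//B3LYP-D3(BJ)/def2-SVP in the gas phase turned out 4.9 kcal/mol too low.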